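`CC(C)O[C:1](=[O:8])[CH:5]=[C:9]=[O:2].FC[CH:7]=[O:10]>>CC(C)O[C:1]1=[CH:5][C:9](=[O:2])[O:10][C@H:7](CF)[O:8]1`

`c1ccc([C:1]([CH:5]=[C:9]=[O:2])=[O:8])cc1.FC[CH:7]=[O:10]>>FC[C@@H:7]1[O:8][C:1](c2ccccc2)=[CH:5][C:9](=[O:2])[O:10]1`

The pair shown is made of two reactions of a single class: from left to right as drawn, a [4+2] cycloaddition of an alpha-oxoketene with a carbonyl compound to a 1,3-dioxin-4-one each time.

Both the isopropoxy member and the phenyl member start from the same aldehyde on the left-hand side, with C7 as its carbonyl carbon, O10 as its carbonyl oxygen and a fluoromethyl group on C7. The other molecule on the left-hand side carries the same chain in both members: O8 double-bonded to C1, C1 joined to C5, C5 double-bonded to C9, and C9 double-bonded to O2 at the ketene end. The right-hand side of each reaction is one molecule with a six-membered ring. The ring runs from C1 through C5, C9, O10, C7 and O8 back to C1. Two bonds are new on that side: O8-C7 forms and C9-O10 forms. C1-C5 rises to a double bond. O8-C1, C5-C9 and C7-O10 each drop to a single bond. No pair of atoms bonded on the left-hand side ends up unbonded. The one group that is changed sits on C1: isopropoxy in the isopropoxy member, joined through its oxygen, and phenyl in the phenyl member, joined through a ring carbon. On both sides of each reaction the group stands on C1, an atom whose bonds to O8 and C5 change. C1 is next to O8, one end of O8-C7, and two bonds from C9, one end of C9-O10.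

Reactants and products keep the structures optimised at B3LYP-D3(BJ)/def2-SVP, at whichever level their energy is computed; one definition serves both members: right-hand side less left-hand side, taken between the separate, relaxed molecules of the two sides; lower means more negative or less positive, and a lower member is named only where the two differ by more than 1.0 kcal/mol; the four reaction energies are electronic energies, computed for the gas phase.

The isopropoxy member's reaction energy at B3LYP-D3(BJ)/def2-SVP amounts to -23.2 kcal/mol, the phenyl member's to -35.8 kcal/mol; the phenyl member's reaction energy is the lower of the two, by 12.6 kcal/mol.

For the reaction energy at ωB97M-V/def2-TZVP the calculation returns -19.7 kcal/mol for the isopropoxy member and -33.5 kcal/mol for the phenyl member, so that the phenyl member lies 13.8 kcal/mol lower.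

Run the phenyl member's reaction forwards and the isopropoxy member's backwards, on paper: the energy of that exchange is the phenyl member's reaction energy less the isopropoxy member's.

On going from B3LYP-D3(BJ)/def2-SVP to ωB97M-V/def2-TZVP the reaction energy of the isopropoxy member shifts by +3.5 kcal/mol, the one of the phenyl member by +2.3 kcal/mol; the difference was -12.6 kcal/mol and becomes -13.8 kcal/mol: a change of 1.2 kcal/mol.

Within the class (824 counted pairs from 468 reactions), by size, reaction energies shift by 1.3 kcal/mol in the median and differences change by 0.6 kcal/mol; eight in ten differences change by no more than 1.4 kcal/mol; a lower member can be named at B3LYP-D3(BJ)/def2-SVP in 551 pairs: at ωB97M-V/def2-TZVP the same member is lower in 472, the other in 1, and the call is too close in 78; that count includes this pair.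

If the pair is a new one of this class, estimate the difference at ωB97M-V/def2-TZVP by the one at B3LYP-D3(BJ)/def2-SVP; eight times out of ten the two lie within 1.4 kcal/mol; the lower member stays the lower in 472 of 551 pairs that can be ranked; single reaction energies are shifted at least twice as much, 1.3 kcal/mol against 0.6 kcal/mol in the median; the 1.4 kcal/mol reflects how the differences scatter, not how accurate either level is.

The rule, applied to this pair, misses by 1.2 kcal/mol, within the 1.4 kcal/mol allowed; the phenyl member stays the lower member, at B3LYP-D3(BJ)/def2-SVP and at ωB97M-V/def2-TZVP.

How often such an estimate holds was counted on some computed cases of the class; for further cases it may hold less often.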